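Reading the drawing for what sits at the reacting atoms: `C1CCC([C:10]([CH:4]=[C:7]=[O:1])=[O:5])C1.[CH2:2]=[O:3]>>C1CCC([C:10]2=[CH:4][C:7](=[O:1])[O:3][CH2:2][O:5]2)C1`. As drawn, from left to right, this step is a [4+2] cycloaddition of an alpha-oxoketene with a carbonyl compound to a 1,3-dioxin-4-one.

On the left stands `C1CCC([C:10]([CH:4]=[C:7]=[O:1])=[O:5])C1`. C10 is a ketone carbon, double-bonded to O5, and it carries a saturated five-membered carbon ring plus C4. C4 bears one hydrogen and links C10 to C7. C7 is the ketene carbon, with double bonds to C4 and to O1 and nothing else on it. The other molecule on the left is `[CH2:2]=[O:3]`, formaldehyde: C2 carries two hydrogens and a double bond to O3, with no further group on either atom.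

On the right there is one product, `C1CCC([C:10]2=[CH:4][C:7](=[O:1])[O:3][CH2:2][O:5]2)C1`. Its new ring has six atoms: C10, C4, C7, O3, C2, O5. Two bonds are new, O5-C2 and C7-O3, and no bond breaks as drawn. C2-O3 drops to a single bond, and C2 is now a methylene between two ring oxygens. O5-C10 drops to a single bond as well. C10-C4 rises to a double bond. C4-C7 drops to a single bond. C7 ends up as the carbonyl carbon of a ring ester group, with O1 outside the ring.

A reaction energy is the difference between the separate, relaxed molecules of the two sides; all energies are electronic energies in the gas phase; the two levels differ in how the energy is computed, not in the structures: the geometries are those of B3LYP-D3(BJ)/def2-SVP. This step's reaction energy reads -33.3 kcal/mol at B3LYP/def2-SVP and -36.4 kcal/mol at B3LYP-D3(BJ)/def2-SVP: the reaction energy shifts by -3.1 kcal/mol. Within the class, over 473 counted steps, the shift has a median of -6.1 kcal/mol, eight of ten from -7.6 kcal/mol to -4.3 kcal/mol; this step, one of those counted, lies over that span. As to a further step of the class, the class's rule gives that step's reaction energy at B3LYP-D3(BJ)/def2-SVP as the one at B3LYP/def2-SVP less 6.1 kcal/mol; 1.8 kcal/mol is the margin (how far that span reaches from its median); that margin is on the change of level alone. For this step the rule yields -33.3 kcal/mol less 6.1 kcal/mol, that is -39.4 kcal/mol, against -36.4 kcal/mol at B3LYP-D3(BJ)/def2-SVP, a gap of 3.0 kcal/mol, outside the margin.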